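`[CH:3]#[N+:4][S-:2].C[C:5](C)=[CH:9]c1ccc(Br)cc1>>C[C:5]1(C)[CH:3]=[N:4][S:2][C@@H:9]1c1ccc(Br)cc1`

`[CH:3]#[N+:4][S-:2].C[C:5](C)=[CH:9]C=O>>C[C:5]1(C)[CH:3]=[N:4][S:2][C@@H:9]1C=O`

Each of the two reactions drawn here, read from left to right, is a 1,3-dipolar cycloaddition of a nitrile sulfide to an alkene.

Both reactions use the same dipole, the parent nitrile sulfide: C3 carries one hydrogen and a triple bond to N4, N4 bears the positive charge, and S2 at the end bears the negative one. Both also use an alkene with the double bond C5-C9, where C5 carries two methyl groups and C9 carries one hydrogen and one other group. The same two bonds form in each case: C3-C5 joins the carbon end of the dipole to the dimethyl carbon, and S2-C9 joins the sulfur end to C9. C5-C9 drops to a single bond, and C3-N4, drawn triple in the dipole, stands as a double bond in the product. The one group changed sits directly on C9, an atom that gains a bond. In the 4-bromophenyl member it is a benzene ring with bromine opposite the point of attachment; in the formyl member it is a carbon doubly bonded to oxygen and carrying one hydrogen. Each product is a five-membered ring of sulfur, nitrogen and three carbons. There, C5 keeps both methyl groups, and C9, next to S2, keeps the changed group.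

All barriers here are electronic energies in the gas phase; one set of geometries, from B3LYP-D3(BJ)/def2-SVP, serves both levels; either member's barrier starts from the separated molecules; a gap is called only where it is larger than 1.0 kcal/mol.

The 4-bromophenyl member comes to a barrier of 6.1 kcal/mol at B3LYP-D3(BJ)/def2-SVP, the formyl member to one of 4.2 kcal/mol; the formyl member's is the lower by 1.9 kcal/mol.

At ωB97M-V/def2-TZVP one finds a barrier of 12.0 kcal/mol for the 4-bromophenyl member and of 9.2 kcal/mol for the formyl member: the two lie 2.8 kcal/mol apart, and the formyl member has the lower barrier.

With the change of level the 4-bromophenyl member's barrier moves by +5.9 kcal/mol and the formyl member's by +5.0 kcal/mol; the gap between the two, counted as the formyl member's barrier less the 4-bromophenyl member's, changes from -1.9 kcal/mol to -2.8 kcal/mol, by 0.9 kcal/mol.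

Over 522 counted pairs, made of 364 reactions of this class, by size, the median move is 5.1 kcal/mol for a barrier and 0.4 kcal/mol for a gap, and eight gaps of ten move by 0.8 kcal/mol or less; counted over the 284 pairs whose gap is called at B3LYP-D3(BJ)/def2-SVP: the same order at ωB97M-V/def2-TZVP in 243, the other order in none, too close to call in 41; this pair is among those counted.

Where a further pair of the class comes in, the gap at B3LYP-D3(BJ)/def2-SVP carries over to ωB97M-V/def2-TZVP as it is, within 0.8 kcal/mol in eight cases of ten; the barriers themselves move at least twice as far: 5.1 kcal/mol in the median against 0.4 kcal/mol; how true either level is lies outside these numbers.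

With 0.9 kcal/mol, the move of this pair's gap lies beyond the 0.8 kcal/mol that eight of ten keep; the order of the two holds, with the formyl member the lower at B3LYP-D3(BJ)/def2-SVP as at ωB97M-V/def2-TZVP.

How often such an estimate holds was counted on some computed cases of the class; for further cases it may hold less often.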